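Notes to self, one step, drawn with labels: `COc1cccc([C@@:3]2(C)[CH:2]=[CH:7][CH2:5][S:1]2(=O)=O)c1>>COc1cccc(/[C:3](C)=[CH:2]/[CH:7]=[CH2:5])c1.O=[S:1]=O`.

The forecaster pictured both ring bonds to sulfur going in a single transition state. As drawn, from left to right, this step is a cheletropic loss of sulfur dioxide from a 3-sulfolene to a diene.

Reading the drawing: the ring has five atoms, S1, C3, C2, C7 and C5, and S1 carries two oxygens. C2 and C7 share the ring's double bond. C3 holds a methyl group and a methoxy-substituted aryl ring, and C5 is a plain methylene. On the way to the product C3-S1 and C5-S1 break and sulfur dioxide leaves. C3-C2 rises to a double bond, C7-C5 rises to a double bond, and C2-C7 drops to a single bond.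

The forecaster reasoned that the two bonds would differ in how far they had gone. It expected loss of C3-S1 to let a developing p-orbital on C3 conjugate with the aryl ring. C5-S1 would leave from a bare methylene with no such partner. From that the forecaster concluded that C3-S1 should be clearly longer than C5-S1 at the transition state. The forecaster argued that the methoxyaryl group should also spread out whatever partial charge or radical character collected on C3. It expected a somewhat lower barrier on that account than a ring without such a group would have. The forecaster judged that the carbon-sulfur bonds to the sulfone sulfur would be strong. They would have to be substantially broken before the diene paid anything back. That should place the transition state in the middle of the path. The forecaster concluded with one figure for the barrier and one for each of the two lengths.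

Now the computed geometry. The saddle point has a single imaginary frequency of 321i cm-1. Taking the bond at the quaternary carbon, the optimised structures have C3-S1 at 1.90 Å at the reactant end of the path and C3-S1 at 2.41 Å at the transition state. The forecast of 2.55 Å for C3-S1 is 0.14 Å longer than the calculated value and counts as a hit. The methylene side comes with C5-S1 at 1.84 Å at the reactant end of the path and C5-S1 at 2.28 Å at the transition state. The forecast of 2.30 Å for C5-S1 is 0.02 Å longer than the calculated value and counts as a hit. Side by side, C3-S1 at the transition state, 2.41 Å, is longer than C5-S1, 2.28 Å.

Then to the bonding. By bond order is meant the Wiberg bond order in the IAO basis, by charge the IAO charge, at B3LYP-D3(BJ)/def2-SVP. The two bonds to sulfur come in with a C3-S1 bond order of 0.28 at the transition state and a C5-S1 bond order of 0.37. The carbon chain between the two ends carries a C3-C2 bond order of 1.31, a C7-C5 bond order of 1.35 and a C2-C7 bond order of 1.53.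

Next, the atoms that lose those bonds. Sulfur carries a charge of 1.87 e on S1 at the reactant end of the path and a charge of 1.48 e on S1 at the transition state. The quaternary carbon has a charge of -0.13 e on C3 at the reactant end of the path and a charge of 0.01 e on C3 at the transition state. The methylene carbon has a charge of -0.44 e on C5 at the reactant end of the path and a charge of -0.34 e on C5 at the transition state.

How far have the two breaking bonds come? C3-S1 stands at 62% of its change in bond order, and C5-S1 stands at 52% of its change in bond order. The two breaking bonds have made 57% of their change in bond order on average. Over to the motion at the saddle point: C3-S1 makes up 30% of the stretching of the two breaking bonds in the imaginary mode, and C5-S1 makes up 70% of the stretching of the two breaking bonds in the imaginary mode. The blind forecast that the transition state would be central holds: the transition state is central.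

Energies come at the end of these notes. What follows is electronic energy at ωB97M-V/def2-TZVP on geometries from B3LYP-D3(BJ)/def2-SVP in the gas phase wherever nothing else is named, with each barrier counted from the reactant at its lowest located minimum. Between the two sides stands a reaction energy of 14.8 kcal/mol in electronic energy between the separate, relaxed molecules of the two sides at ωB97M-V/def2-TZVP//B3LYP-D3(BJ)/def2-SVP in the gas phase.

Going from the gas phase to the SMD (solvation model based on density) continuum model of acetonitrile at B3LYP-D3(BJ)/def2-SVP, in electronic energy, raises the barrier, counted from the reactant at its lowest located minimum, by 1.1 kcal/mol. Going from the gas phase to the SMD (solvation model based on density) continuum model of toluene at B3LYP-D3(BJ)/def2-SVP, in electronic energy, moves the barrier, counted from the reactant at its lowest located minimum, by 0.4 kcal/mol, which counts as about the same.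

Now the barrier across the methods. Keeping the structures of the saddle point and of the minima on both sides as B3LYP-D3(BJ)/def2-SVP gave them, the barrier in electronic energy above the reactant at its lowest located minimum in the gas phase is 20.2 kcal/mol at B3LYP-D3(BJ)/def2-SVP, 22.0 kcal/mol at B3LYP-D3(BJ)/6-31G(d), 29.3 kcal/mol at ωB97X-D/6-311+G(d,p), 32.9 kcal/mol at ωB97X-D/def2-TZVP and 33.7 kcal/mol at ωB97M-V/def2-TZVP. The blind forecast of 33.0 kcal/mol for the barrier in electronic energy above the reactant at its lowest located minimum at ωB97M-V/def2-TZVP//B3LYP-D3(BJ)/def2-SVP in the gas phase lies 0.7 kcal/mol under the calculated value and counts as a hit.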